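Start from what is drawn. The diene is `CC(=O)O/[CH:7]=[CH:4]/[CH:1]=[CH2:8]`: the acetoxy group sits on C7, at one end of the diene, and the other end, C8, is a bare methylene end. The partner is the aldehyde `c1coc(C[CH:6]=[O:5])c1`. Its carbonyl is C6-O5, and C6 also carries a methylene group linked to a furan ring, the furylmethyl group.

The fork comes from which end of the carbonyl meets which end of the diene. The ortho pairing is `CC(=O)O/[CH:7]=[CH:4]/[CH:1]=[CH2:8].c1coc(C[CH:6]=[O:5])c1>>CC(=O)O[C@@H:7]1[CH:4]=[CH:1][CH2:8][O:5][C@H:6]1Cc1ccco1`, where C7-C6 and C8-O5 form. The meta pairing is `CC(=O)O/[CH:7]=[CH:4]/[CH:1]=[CH2:8].c1coc(C[CH:6]=[O:5])c1>>CC(=O)O[C@@H:7]1[CH:4]=[CH:1][CH2:8][C@@H:6](Cc2ccco2)[O:5]1`, where C8-C6 and C7-O5 form. Either way a new six-membered ring closes, holding C7, C4, C1, C8, C6 and O5. As drawn, C6-O5, C7-C4 and C1-C8 each drop to a single bond and C4-C1 rises to a double bond. Each pairing then splits into an exo and an endo path. The ortho products are `CC(=O)O[C@@H]1C=CCO[C@H]1Cc1ccco1` for exo and `CC(=O)O[C@H]1C=CCO[C@H]1Cc1ccco1` for endo. The meta products are `CC(=O)O[C@@H]1C=CC[C@@H](Cc2ccco2)O1` for exo and `CC(=O)O[C@@H]1C=CC[C@H](Cc2ccco2)O1` for endo. Within a pairing, the two products differ in relative configuration.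

From the structures alone one would expect the acetoxy group on C7 to push electron density out to the far terminus C8. The forecaster reasoned that C6 would be the electron-poor end of the carbonyl and O5 the electron-rich end. It reasoned that matched polarity would join C8 to C6 and O5 to C7. The forecaster expected that both meta paths would lie below both ortho paths. The ortho pairing should force C8 onto the oxygen and should bring the furylmethyl group on C6 into direct contact with the acetoxy group on C7. The forecaster thought that the endo geometry would gain attractive contact between the furan ring and the diene, and that endo would stay ahead of exo in both pairings. The forecaster expected that the barriers would rise in the order endo meta, exo meta, endo ortho, exo ortho.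

Unless the sentence names something else, read every energy as electronic energy at ωB97M-V/def2-TZVP on geometries from B3LYP-D3(BJ)/def2-SVP in the gas phase and every barrier as measured from the separated molecules.

On the four barriers, the blind forecast that the barriers would rise in the order the endo meta path, the exo meta path, the endo ortho path and the exo ortho path holds as far as the calculation tells them apart: in rising order of the barrier in electronic energy above the separated molecules at ωB97M-V/def2-TZVP//B3LYP-D3(BJ)/def2-SVP in the gas phase: the endo meta path, 18.1 kcal/mol, and the exo meta path, 18.7 kcal/mol, about the same; the endo ortho path, 22.3 kcal/mol; the exo ortho path, 24.8 kcal/mol.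

The two meta paths need a closer look. In the calculation, the barrier in electronic energy above the separated molecules at ωB97M-V/def2-TZVP//B3LYP-D3(BJ)/def2-SVP in the gas phase of the endo meta path and that of the exo meta path lie 0.6 kcal/mol apart, which counts as about the same. The endo meta path and the exo meta path lie too close to name a winner. Now across the pairings, holding the endo shape fixed: the barrier in electronic energy above the separated molecules at ωB97M-V/def2-TZVP//B3LYP-D3(BJ)/def2-SVP in the gas phase of the endo ortho path lies 4.2 kcal/mol above that of the endo meta path. Over all four paths the calculation finds a range of 6.7 kcal/mol between the lowest and the highest value of the barrier in electronic energy above the separated molecules at ωB97M-V/def2-TZVP//B3LYP-D3(BJ)/def2-SVP in the gas phase in the series.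

Next, what the four saddle points look like. At each transition state the reacting atoms form a ring of six atoms. Bond orders are Wiberg bond orders in the IAO basis, at B3LYP-D3(BJ)/def2-SVP.

Ortho pairing, exo shape: C7-C6 stands at 44% of its change in bond order at the transition state of the exo ortho path, and C8-O5 stands at 40% of its change in bond order. The transition state of the exo ortho path is central. Ortho pairing, endo shape: C7-C6 stands at 46% of its change in bond order at the transition state of the endo ortho path, and C8-O5 stands at 41% of its change in bond order. The transition state of the endo ortho path is central.

The meta pairing has its own two new bonds to track. Exo shape: C8-C6 stands at 49% of its change in bond order at the transition state of the exo meta path, and C7-O5 stands at 29% of its change in bond order. For this saddle point, at the transition state of the exo meta path, C8-C6 is further along than C7-O5. The transition state of the exo meta path is early. Endo shape: C8-C6 stands at 49% of its change in bond order at the transition state of the endo meta path, and C7-O5 stands at 28% of its change in bond order. Here too, at the transition state of the endo meta path, C8-C6 is further along than C7-O5. The transition state of the endo meta path is early.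

Now all four transition states side by side: in rising order of the synchronicity at the transition state: the endo meta path, 0.73, and the exo meta path, 0.74, about the same; the endo ortho path, 0.94, and the exo ortho path, 0.96, about the same.

Now the reaction energies of the four products. In rising order of the reaction energy in electronic energy between the separate, relaxed molecules of the two sides at ωB97M-V/def2-TZVP//B3LYP-D3(BJ)/def2-SVP in the gas phase: the exo meta path, -35.7 kcal/mol, and the endo meta path, -35.3 kcal/mol, about the same; the exo ortho path, -30.0 kcal/mol, and the endo ortho path, -29.9 kcal/mol, about the same.

Does the reaction energy go along with the barrier here?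

Among the four paths, in every pair that differs in both, the lower barrier in electronic energy above the separated molecules at ωB97M-V/def2-TZVP//B3LYP-D3(BJ)/def2-SVP in the gas phase goes with the lower reaction energy between the separate, relaxed molecules of the two sides; in one further pair the barrier differs though the reaction energy does not.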